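The bonds to settle are those of `C[C:9]#[N+:3][CH-:1]/[C:6](C)=[N:8]/c1cccnc1>>C[c:9]1[n:3][cH:1][c:6](C)[n:8]1-c1cccnc1`: C9-N8 has to be made, and the drawing loses no bond between any two atoms.

The step drawn here, read from left to right, is a ring closure of a C-imidoyl nitrile ylide to an imidazole.

What is the molecule on the left? It is an open chain with five reacting atoms in a row: C9, N3, C1, C6, N8. C9 carries a methyl group and is triply bonded to N3, which bears the formal positive charge. N3 is singly bonded to C1, a carbon with one hydrogen and the formal negative charge. C1 is singly bonded to C6, which carries the second methyl group and is doubly bonded to N8. N8 carries a pyridine ring, joined through a ring carbon two bonds from the pyridine nitrogen.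

What is the molecule on the right? It is a neutral imidazole with no formal charges. The new C9-N8 bond closes its five-membered ring. N8 now has three bonds to carbon, and N3 has no substituent outside the ring.

Which drawn bond orders differ? In one Kekulé drawing of the ring, C9-N3 is double where it was triple, C6-N8 drops to a single bond, and C1-C6 rises to a double bond.

The geometries come from B3LYP-D3(BJ)/def2-SVP and stay the same at both levels; a reaction energy is the difference between the reactant and the product, each at its lowest located minimum; the comparison is of electronic energies in the gas phase.

At B3LYP-D3(BJ)/def2-SVP this step's reaction energy is -55.4 kcal/mol; at ωB97M-V/def2-TZVP it is -63.0 kcal/mol; that is a shift of -7.6 kcal/mol.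

In this class, with 43 steps counted, the same change of level shifts the reaction energy by -6.6 kcal/mol in the median, by -7.4 kcal/mol to -6.0 kcal/mol in eight of ten; among those counted, this step lies under that span.

Given a further step of the class, the class's rule gives its reaction energy at ωB97M-V/def2-TZVP as the one at B3LYP-D3(BJ)/def2-SVP less 6.6 kcal/mol, allowing 0.8 kcal/mol (how far the span above reaches from its median); the margin is on the shift between the two levels alone, not on how accurate either level is.

This step by the rule: -55.4 kcal/mol less 6.6 kcal/mol comes to -62.0 kcal/mol; the calculation at ωB97M-V/def2-TZVP has -63.0 kcal/mol; 1.0 kcal/mol apart, outside the margin.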